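`C=[C:9]([O:1]C)/[CH:3]=[CH:8]\C`

In the transition state of this rearrangement the reacting atoms form a ring of four atoms: O1, C9, C3 and C8. The starting structure is `C=[C:9]([O:1]C)/[CH:3]=[CH:8]\C`. Here C9 carries the oxygen O1 of a methoxy group and a methylene end, and a single bond joins it to C3. C3 and C8 share a double bond, and C8 carries a methyl group. The ring closes through a new contact between O1 and C8, and each of its four sides changes in the same step. C8-O1 forms. C9-O1 breaks. C3-C8 drops to a single bond. C9-C3 rises to a double bond. The methoxy group therefore stands on C8 in the product, and C9 has two double bonds there, one to the methylene carbon and one to C3.

Several atoms stay as they are. The oxygen keeps its methyl carbon, the methylene end keeps its double bond to C9, and C8 keeps its methyl group and its hydrogen. The neighbours do change in number: C8 goes from three to four, and C9 goes from three to two. In the product C8 bears four different groups, the hydrogen, the methyl group, the methoxy oxygen and C3, and so it is a stereocentre.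

The starting structure is achiral, so the reaction gives both enantiomers of the product. The two paths that follow are one and the same reaction, and any gap between their numbers comes only from the shapes of the structures computed, not from the hand or stereo mark drawn at this centre. Path 1 is drawn with the configuration at C8 left open: `C=[C:9]([O:1]C)/[CH:3]=[CH:8]\C>>C=[C:9]=[CH:3][CH:8](C)[O:1]C`. Path 2 is drawn with a defined configuration at C8: `C=[C:9]([O:1]C)/[CH:3]=[CH:8]\C>>C=[C:9]=[CH:3][C@@H:8](C)[O:1]C`. The two product structures are `C=[C:9]=[CH:3][CH:8](C)[O:1]C` and `C=[C:9]=[CH:3][C@@H:8](C)[O:1]C`. Both paths start from the same structure, both have the same list of changing bonds, and both pass through a ring of four atoms. They differ in their names and in the drawing of C8.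

For the questions that come next, by bond order is meant the Wiberg bond order in the IAO basis, by charge the IAO charge, at B3LYP-D3(BJ)/def2-SVP. Four questions are open. How high is the barrier on each path? Can the two barriers be told apart? How far have the changing bonds come at each transition state, and what charges do the ring atoms carry there? What reaction energy does each path have?

The heights come first. What follows is electronic energy at ωB97M-V/def2-TZVP on geometries from B3LYP-D3(BJ)/def2-SVP in the gas phase wherever nothing else is named, with each barrier counted from the minimum at the reactant end of the path. Set side by side, the barrier in electronic energy above the minimum at the reactant end of the path at ωB97M-V/def2-TZVP//B3LYP-D3(BJ)/def2-SVP in the gas phase on path 1, 76.4 kcal/mol, and that on path 2, 76.4 kcal/mol, are about the same. Expressed as a gap, the barrier in electronic energy above the minimum at the reactant end of the path at ωB97M-V/def2-TZVP//B3LYP-D3(BJ)/def2-SVP in the gas phase of path 2 and that of path 1 lie 0.0 kcal/mol apart, which counts as about the same. Path 1 and path 2 lie too close to tell apart, and as they are the same reaction there is no winner to name.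

The next place to look is the ring itself. The forming bond C8-O1 and the breaking bond C9-O1 meet at O1, and the three atoms C8, C9 and O1 are the ones to compare between the paths. At these atoms and bonds, the two paths are about the same in the mean share of their change in bond order that the two forming and breaking bonds have made, the charge on C8, the charge on C9, the charge on O1 and the synchronicity, all at the transition state. Where does the saddle point stand on the way from reactant to product? In the calculation, the transition state is central in both paths.

The other end of each path is the product, with its methoxy group on C8. For these ends, the reaction energy in electronic energy between the minima at the two ends of the path at ωB97M-V/def2-TZVP//B3LYP-D3(BJ)/def2-SVP in the gas phase on path 1, 12.6 kcal/mol, and that on path 2, 12.6 kcal/mol, are about the same.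

One further pair of barriers remains, from the method that gave the optimised structures. Path 1 shows a barrier on path 1 of 77.3 kcal/mol in electronic energy above the minimum at the reactant end of the path at B3LYP-D3(BJ)/def2-SVP in the gas phase. Path 2 shows a barrier on path 2 of 77.3 kcal/mol in electronic energy above the minimum at the reactant end of the path at B3LYP-D3(BJ)/def2-SVP in the gas phase.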